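`CC(=O)OCC[C@@:9]1([Cl:1])[N:6]=[N:4]1`

Chlorine, as Cl1, stands directly on C9, and the same carbon bears a chain of two methylene groups that ends at the oxygen of an acetate ester: `CC(=O)OCC[C@@:9]1([Cl:1])[N:6]=[N:4]1>>CC(=O)OCC[C:9][Cl:1].[N:6]#[N:4]`. As drawn, from left to right, this step is a loss of dinitrogen from a diazirine to a carbene. The reactant, `CC(=O)OCC[C:9]1([Cl:1])[N:6]=[N:4]1`, is built on a three-membered ring of one carbon and two nitrogen atoms, with a double bond between the two nitrogens. Its ring carbon is C9, drawn with four bonds: N6, N4, Cl1 and the first methylene group of the chain. N6 and N4 bear no substituent, and each is bonded to C9 and to the other nitrogen. Every atom on both sides is drawn without a formal charge. The product side holds two molecules. One is the carbene `CC(=O)OCC[C:9][Cl:1]`, whose C9 is drawn with two bonds in place of four. The other is dinitrogen, `[N:6]#[N:4]`, made up of N6 and N4. C9-N6 breaks and C9-N4 breaks in the same step, and both ring nitrogens stand in one product molecule, so the ring is gone from the product side. No pair of atoms is bonded on the product side that is unbonded in the reactant. N6-N4 is drawn double in the ring and triple in the dinitrogen. The geometries, the harmonic frequencies and the energies all come from one level, B3LYP-D3(BJ)/def2-SVP in the gas phase; throughout this class one molecule becomes two; both reaction energies are taken between the separate, relaxed molecules of the two sides, the reactant side's energy being taken off the product side's. This step has an electronic reaction energy of 15.9 kcal/mol; with zero-point energy it stands at 11.5 kcal/mol: a correction of -4.4 kcal/mol. Zero-point energy is what vibrations hold even at absolute zero; one molecule ends as two, so some vibrations have turned into free motion, and the product side holds less zero-point energy. Leaving the class aside and counting all 8,144 computed steps in which one molecule becomes two, none larger than 24 non-hydrogen atoms, the median of the corrections is -3.8 kcal/mol and four in five fall between -5.0 kcal/mol and -2.4 kcal/mol; for any such step of a class not counted here: take 3.8 kcal/mol off its electronic reaction energy; margin 1.4 kcal/mol. In this one class 107 steps are counted: median correction -4.1 kcal/mol, four fifths of them between -4.4 kcal/mol and -3.2 kcal/mol; the step told here stands at the lower end of that range. On a further step of the class the estimate of the reaction energy with zero-point energy is its electronic reaction energy less 4.1 kcal/mol, give or take 0.9 kcal/mol, that range's farthest reach from its median; neither margin says how accurate a reaction energy is at this level: each measures the spread of the correction. This step by the coarser rule: 12.1 kcal/mol, against 11.5 kcal/mol from the calculation, a gap of 0.6 kcal/mol, inside that rule's margin of 1.4 kcal/mol. The class's rule on this step: 15.9 kcal/mol less 4.1 kcal/mol gives 11.8 kcal/mol, 0.3 kcal/mol from the computed 11.5 kcal/mol, inside the class's margin of 0.9 kcal/mol; of the two the class's rule lands nearer. B3LYP-D3(BJ)/def2-SVP puts this step's electronic reaction energy too high: on the same geometries ωB97M-V/def2-TZVP gives +9.8 kcal/mol.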